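Look first at what the drawing of `CSC(=S)O[CH2:5][CH2:9][O:8][C:6](C)=[O:2]` tells you. C5 carries H5 and is bonded through oxygen to the thiocarbonyl group that also holds the methylthio group. Its neighbour C9 is a methylene carbon bonded to O8, the single-bonded oxygen of an acetate group. C6 is the carbonyl carbon of that acetate, and O2 is its carbonyl oxygen.

What has to happen to reach `C=COC(=S)SC` and `CC(=O)O`? Read it off both sides of `CSC(=S)O[CH2:5][CH2:9][O:8][C:6](C)=[O:2]>>CSC(=S)O[CH:5]=[CH2:9].C[C:6](=[O:8])[OH:2]`. H5-C5 breaks and C9-O8 breaks, while H5-O2 forms. C5-C9 rises to a double bond, and so the vinyl group appears. Within the acetate, O8-C6 rises to a double bond and C6-O2 drops to a single bond, which turns the ester group into acetic acid. Count the atoms involved: at the saddle point the reacting atoms form a ring of six atoms, namely H5, C5, C9, O8, C6 and O2.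

The saddle point and the minima on both sides were optimised at B3LYP-D3(BJ)/def2-SVP; every other level is a single point on those structures. Now you have two questions. How high is the barrier at the level of the geometries? And what does each of the other levels make of the same saddle point?

Before any energy, you need the convention: barriers are counted from the reactant at its lowest located minimum; unless something else is named they are given in electronic energy, in the gas phase, at B3LYP-D3(BJ)/def2-SVP. With that settled, the calculation finds a barrier of 50.0 kcal/mol in electronic energy above the reactant at its lowest located minimum at B3LYP-D3(BJ)/def2-SVP in the gas phase. What about the other levels, name by name? For the elimination you get a barrier of 49.7 kcal/mol in electronic energy above the reactant at its lowest located minimum at B3LYP/def2-SVP//B3LYP-D3(BJ)/def2-SVP in the gas phase. The next level in line yields a barrier of 52.4 kcal/mol in electronic energy above the reactant at its lowest located minimum at B3LYP/6-31G(d)//B3LYP-D3(BJ)/def2-SVP in the gas phase. With the dispersion-corrected name again, the result is a barrier of 49.0 kcal/mol in electronic energy above the reactant at its lowest located minimum at B3LYP-D3(BJ)/def2-TZVP//B3LYP-D3(BJ)/def2-SVP in the gas phase. Then comes a barrier of 59.2 kcal/mol in electronic energy above the reactant at its lowest located minimum at M06-2X/6-31G(d)//B3LYP-D3(BJ)/def2-SVP in the gas phase, and finally a barrier of 53.9 kcal/mol in electronic energy above the reactant at its lowest located minimum at ωB97X-D/6-311+G(d,p)//B3LYP-D3(BJ)/def2-SVP in the gas phase.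

Now the shifts, in the same order of levels. In electronic energy in the gas phase, the change from B3LYP-D3(BJ)/def2-SVP to B3LYP/def2-SVP//B3LYP-D3(BJ)/def2-SVP moves the barrier, counted from the reactant at its lowest located minimum, by 0.3 kcal/mol, which counts as about the same. In electronic energy in the gas phase, the change from B3LYP-D3(BJ)/def2-SVP to B3LYP/6-31G(d)//B3LYP-D3(BJ)/def2-SVP raises the barrier, counted from the reactant at its lowest located minimum, by 2.4 kcal/mol. In electronic energy in the gas phase, the change from B3LYP-D3(BJ)/def2-SVP to B3LYP-D3(BJ)/def2-TZVP//B3LYP-D3(BJ)/def2-SVP moves the barrier, counted from the reactant at its lowest located minimum, by 1.0 kcal/mol, which counts as about the same. In electronic energy in the gas phase, the change from B3LYP-D3(BJ)/def2-SVP to M06-2X/6-31G(d)//B3LYP-D3(BJ)/def2-SVP raises the barrier, counted from the reactant at its lowest located minimum, by 9.2 kcal/mol. In electronic energy in the gas phase, the change from B3LYP-D3(BJ)/def2-SVP to ωB97X-D/6-311+G(d,p)//B3LYP-D3(BJ)/def2-SVP raises the barrier, counted from the reactant at its lowest located minimum, by 3.8 kcal/mol.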